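The bonds to be made and broken are read from the labels of the reaction as drawn, `[CH:3]#[N+:7][CH2-:2].CS[CH:8]=[CH2:6]>>CS[C@H:8]1[CH:3]=[N:7][CH2:2][CH2:6]1`. The step drawn here, read from left to right, is a 1,3-dipolar cycloaddition of a nitrile ylide to an alkene. The nitrile ylide is a chain of three heavy atoms: C3 carries one hydrogen and is triply bonded to N7, which bears the formal positive charge, and N7 is joined to C2, a methylene end with the formal negative charge. The alkene is methyl vinyl sulfide: C8 carries one hydrogen and a methylthio group, and C6 is a methylene end doubly bonded to C8. Two bonds form, C3-C8 and C2-C6. C8-C6 drops to a single bond. The carbon-nitrogen triple bond of the ylide appears in the product as a double bond. The product is a neutral cyclic imine, a five-membered ring of C3, N7, C2, C6 and C8. In this ring C8 is a stereocentre as drawn. Each reaction energy is taken between the separate, relaxed molecules of the two sides; the energies are electronic, in the gas phase; one set of geometries, optimised at B3LYP-D3(BJ)/def2-SVP, serves both levels. For this step the calculation gives a reaction energy of -71.8 kcal/mol at M06-2X/def2-TZVP and of -75.2 kcal/mol at ωB97M-V/def2-TZVP, a shift of -3.4 kcal/mol. In this class, with 262 steps counted, the same change of level shifts the reaction energy by -3.8 kcal/mol in the median, by -4.3 kcal/mol to -3.4 kcal/mol in eight of ten; this step is among those counted and lies at the upper end of that span. Given a further step of the class, the estimate of the reaction energy at ωB97M-V/def2-TZVP is the value at M06-2X/def2-TZVP less 3.8 kcal/mol, allowing 0.5 kcal/mol, as far as that span reaches from the median; the margin is on the shift between the two levels alone, not on how accurate either level is. This step by the rule: -71.8 kcal/mol less 3.8 kcal/mol comes to -75.6 kcal/mol, where ωB97M-V/def2-TZVP gives -75.2 kcal/mol, 0.4 kcal/mol away, inside the margin.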